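`CC(C)(C)O[C@H:4]1[CH:3]=[C:8](C)[O:2]1`

How long is O2-C4 at the top of the climb?

The step as drawn is `CC(C)(C)O[C@H:4]1[CH:3]=[C:8](C)[O:2]1>>CC(C)(C)O/[CH:4]=[CH:3]/[C:8](C)=[O:2]`.

As drawn, from left to right, this step is a four-electron ring opening of a 2H-oxete.

Start with the drawing. The reactant is a four-membered ring with one oxygen in it. Its ring atoms are O2, C8, C3 and C4. C4 carries the tert-butoxy group and a hydrogen, C8 carries the methyl group, and C3 carries a hydrogen. Only O2-C4 breaks. O2-C8 rises to a double bond, C3-C4 rises to a double bond, and C8-C3 drops to a single bond. In the product, O2 is a carbonyl oxygen on C8, and the tert-butoxy group stays on C4. Does the ring bond go while the other three wait, or do all four move in one go? And does O2 take up charge as it leaves C4?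

By bond order is meant the Wiberg bond order in the IAO basis, by charge the IAO charge, at B3LYP-D3(BJ)/def2-SVP.

The calculation has O2-C4 measuring 1.51 Å at the reactant end of the path and O2-C4 measuring 1.98 Å at the transition state. The bond orders give O2-C4 with a bond order of 0.43 and O2-C8 with a bond order of 1.31. Along the carbon chain stand C3-C4 with a bond order of 1.13 and C8-C3 with a bond order of 1.52. O2-C4 has covered 52% of the way to its product bond order. This is a central transition state, and along the path the bonds change in one stage.

On the charge question, the oxygen has a charge of -0.42 e on O2 at the reactant end of the path and a charge of -0.51 e on O2 at the transition state. Its old partner shows a charge of 0.29 e on C4 at the reactant end of the path and a charge of 0.27 e on C4 at the transition state.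

How high is the climb? Barriers are counted from the reactant at its lowest located minimum; unless something else is named they are given in electronic energy, in the gas phase, at ωB97X-D/def2-SVP//B3LYP-D3(BJ)/def2-SVP. The computed answer is a barrier of 14.1 kcal/mol in electronic energy above the reactant at its lowest located minimum at ωB97X-D/def2-SVP//B3LYP-D3(BJ)/def2-SVP in the gas phase.

Does a surrounding medium change that climb? Going from the gas phase to a conductor-like polarizable continuum model of acetonitrile at B3LYP-D3(BJ)/def2-SVP, in electronic energy, lowers the barrier, counted from the reactant at its lowest located minimum, by 2.1 kcal/mol.

Where does the step end? Its two sides are separated by a reaction energy of -26.7 kcal/mol in electronic energy between the separate, relaxed molecules of the two sides at ωB97X-D/def2-SVP//B3LYP-D3(BJ)/def2-SVP in the gas phase.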